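Look at `CC/[N:4]=[C:2](\C1OCCO1)[N:7](C)[C:5](C)=O>>CC[N:4](/[C:2](C1OCCO1)=[N:7]/C)[C:5](C)=O`: which bonds have to be made and broken? You make C5-N4 and you break C5-N7. The step drawn here, read from left to right, is a 1,3-shift of an acyl group between the two nitrogens of an amidine. Start with the reactant. C2 carries a double bond to N4 and a single bond to N7. N4 bears an ethyl group. N7 bears a methyl group and the acetyl group, whose carbonyl carbon is C5, with a methyl group and a doubly bonded oxygen on it. What else sits on C2? You find a five-membered ring of three carbons and two oxygens, joined to C2 through the ring carbon that stands between the two oxygens. Now turn to the product. The acetyl group stands on N4, next to the ethyl group, and the methyl group is the one substituent on N7. What happens to the two bonds from C2 to the nitrogens? N7-C2 rises to a double bond, and C2-N4 drops to a single bond. Every structure stays as optimised in the gas phase; a solvent model changes the energy alone; as its zero a barrier has the reactant at its lowest located minimum; the barriers told here are electronic energies, all at B3LYP-D3(BJ)/def2-SVP. This step's barrier is 29.5 kcal/mol in the gas phase and 28.7 kcal/mol in a conductor-like polarizable continuum model of toluene; the shift with the change of medium is -0.8 kcal/mol. With 86 steps of this class counted, the barrier shifts by a median of -1.1 kcal/mol, in eight of ten steps by -2.0 kcal/mol to -0.4 kcal/mol; this step belongs to those counted and lies within that span. For a further step that belongs to this class, the class's rule gives that step's barrier in the conductor-like model of toluene as the one in the gas phase less 1.1 kcal/mol, the margin being 0.9 kcal/mol, the farthest that the span runs from its median; the margin is as wide as the shift scatters in the class and says nothing of a model's accuracy; at 0.9 kcal/mol the margin is over half of the median's 1.1 kcal/mol: the rule says which way the barrier shifts rather than how far. On the present step 29.5 kcal/mol less 1.1 kcal/mol comes out at 28.4 kcal/mol, beside 28.7 kcal/mol computed in the conductor-like model of toluene, so that 0.3 kcal/mol lies between the two, inside the margin; the barrier in the gas phase, left as it is, lies 0.8 kcal/mol from the value computed in the conductor-like model of toluene.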